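`Br[C:3]([CH:7]=[CH2:2])=[CH2:9].CNC(=O)[CH:8]=[CH2:6]`

How does the barrier of this ring-forming reaction change when the group on C3 of the diene is bromo, methyl, fluoro or chloro, and what goes along with it?

Let us start with the drawing and stay with it for a while. Here is the bromo member with its reacting atoms numbered: `Br[C:3]([CH:7]=[CH2:2])=[CH2:9].CNC(=O)[CH:8]=[CH2:6]>>CNC(=O)[C@@H:8]1[CH2:2][CH:7]=[C:3](Br)[CH2:9][CH2:6]1`. The diene is `[CH2:2]=[CH:7][C:3](=[CH2:9])Br`, and its two ends are C2 and C9, both methylene carbons. Next to C2 stands C7, which carries one hydrogen; next to C9 stands C3, which carries the bromine. The partner is `[CH2:6]=[CH:8]C(=O)NC`. Its methylene end is C6, and C8 is the carbon that bears the amide group, which has a methyl group on its nitrogen. So C8 bears the amide group, while C2, C9 and C6 carry only hydrogen besides their neighbours in the chain.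

Two bonds form: C2-C8 and C9-C6. That closes a ring, and at the transition state the reacting atoms form a ring of six atoms in all four members. In the same step C2-C7, C3-C9 and C8-C6 each drop to a single bond, and C7-C3 rises to a double bond. The product is `CNC(=O)[C@@H:8]1[CH2:2][CH:7]=[C:3](Br)[CH2:9][CH2:6]1`, a six-membered ring in which C3 keeps its bromine on the new double bond and the amide group stays on C8.

Along the series, the group on C3 is what differs. The methyl member starts from `[CH2:2]=[CH:7][C:3](=[CH2:9])C`, the fluoro member from `[CH2:2]=[CH:7][C:3](=[CH2:9])F` and the chloro member from `[CH2:2]=[CH:7][C:3](=[CH2:9])Cl`, each with the same partner. Sorted by the atom that sits on C3, three members carry a halogen and one carries a carbon, the methyl group. In every member C3 is an inner carbon of the diene and forms no new bond itself, so the group stands one atom away from the new bond C9-C6.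

What would one expect from these structures alone? The forecaster reasoned that the amide group would make the partner electron-poor, and that the barrier would depend mainly on how well the group on C3 raises the electron density of the diene. The forecaster expected that the methyl group would be the best donor with no inductive pull against it, so it should give the lowest barrier. The forecaster argued that all three halogens would donate a lone pair into the pi system and also withdraw through the bond framework. Fluorine should withdraw hardest and hold its lone pairs lowest in energy, so the fluoro member should have the highest barrier. Bromine should pull weakest and, the forecaster mistakenly supposed, mix its lone pairs best with the diene (fluorine in fact overlaps best and is the best pi donor of these halogens), so the bromo member should come nearest the methyl member. Chlorine should fall between bromine and fluorine on every count.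

Now to the energies, with one convention to settle: barriers are counted from the separated molecules; unless something else is named they are given in electronic energy, in the gas phase, at ωB97M-V/def2-TZVP//B3LYP-D3(BJ)/def2-SVP.

The blind forecast that the barriers would rise in the order the methyl member, the bromo member, the chloro member and the fluoro member does not hold: in rising order of the barrier in electronic energy above the separated molecules at ωB97M-V/def2-TZVP//B3LYP-D3(BJ)/def2-SVP in the gas phase: the bromo member, 16.3 kcal/mol, and the chloro member, 16.6 kcal/mol, about the same; the fluoro member, 17.9 kcal/mol, and the methyl member, 18.3 kcal/mol, about the same. The whole series spans a range of 2.0 kcal/mol between the lowest and the highest value of the barrier in electronic energy above the separated molecules at ωB97M-V/def2-TZVP//B3LYP-D3(BJ)/def2-SVP in the gas phase in the series.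

How far have the two new bonds come at the saddle point? For the language of that answer, the bond orders are of Wiberg's kind, in the IAO basis, at B3LYP-D3(BJ)/def2-SVP. The transition state is early in all four members. Begin with bromine on C3: C2-C8 at the transition state of the bromo member, 2.45 Å, is longer than C9-C6, 2.10 Å, and at the transition state of the bromo member, C2-C8 is less advanced than C9-C6. With methyl on C3, C2-C8 at the transition state of the methyl member, 2.44 Å, is longer than C9-C6, 2.10 Å. With fluorine on C3, C9-C6 at the transition state of the fluoro member, 2.10 Å, is shorter than C2-C8, 2.44 Å, and at the transition state of the fluoro member, C9-C6 is further along than C2-C8. With chlorine on C3, C2-C8 at the transition state of the chloro member, 2.45 Å, is longer than C9-C6, 2.10 Å, and C9-C6 is further along than C2-C8 at the transition state of the chloro member.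

And how much of the bond change has happened by then? On average the two forming bonds stand at 35% of their change in bond order at the transition state of the bromo member, and on average the two forming bonds stand at 35% of their change in bond order at the transition state of the methyl member. The two remaining members come next: on average the two forming bonds stand at 35% of their change in bond order at the transition state of the fluoro member, and on average the two forming bonds stand at 35% of their change in bond order at the transition state of the chloro member.

One number for how evenly the bonds change is the synchronicity. The calculation assigns a synchronicity of 0.78 at the transition state of the bromo member, a synchronicity of 0.79 at the transition state of the methyl member and a synchronicity of 0.78 at the transition state of the fluoro member. Chlorine on C3 comes with a synchronicity of 0.78 at the transition state of the chloro member.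

Now the reaction energies. In rising order of the reaction energy in electronic energy between the separate, relaxed molecules of the two sides at ωB97M-V/def2-TZVP//B3LYP-D3(BJ)/def2-SVP in the gas phase: the bromo member, -48.7 kcal/mol, and the chloro member, -48.5 kcal/mol, about the same; the fluoro member, -47.3 kcal/mol, and the methyl member, -47.1 kcal/mol, about the same. Does the reaction energy go along with the barrier here?

Among the four members, in every pair that differs in both, the lower barrier in electronic energy above the separated molecules at ωB97M-V/def2-TZVP//B3LYP-D3(BJ)/def2-SVP in the gas phase goes with the lower reaction energy between the separate, relaxed molecules of the two sides.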